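In `COC(=O)[C:1](C(C)=O)=[N+:5]=[N-:6].C[C:8]#[C:2]c1ccoc1>>COC(=O)[C@:1]1(C(C)=O)[N:5]=[N:6][C:8](C)=[C:2]1c1ccoc1` two bonds have to form, C1-C2 and N6-C8. The diazo compound brings C1, N5 and N6 to the new ring, and the alkyne brings C2 and C8. C1 carries the ester group and the acetyl group, C2 carries the furan ring, and C8 carries the methyl group. In the same step C1-N5 drops to a single bond and C2-C8 drops to a double bond. The drawn product holds C1, N5, N6, C8 and C2 in a five-membered ring. The step drawn here, read from left to right, is a 1,3-dipolar cycloaddition of a diazo compound to an alkyne.

The saddle point and the minima on both sides were optimised at B3LYP-D3(BJ)/def2-SVP in the gas phase, and at the saddle point the reacting atoms form a ring of five atoms. Every other level named below is a single point on those structures. Three things stay open. How high is the barrier, what energy lies between the two sides, and how far do these numbers differ from level to level?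

Start with the level of the structures themselves. Unless something else is named, barriers are counted from the separated molecules and given in electronic energy, in the gas phase, at B3LYP-D3(BJ)/def2-SVP. For the way up to the saddle point, the calculation arrives at an 18.3 kcal/mol barrier at B3LYP-D3(BJ)/def2-SVP in the gas phase, in electronic energy, above the separated molecules. Between the two sides it finds a reaction energy of -40.2 kcal/mol at B3LYP-D3(BJ)/def2-SVP in the gas phase, in electronic energy, between the separate, relaxed molecules of the two sides.

What remains of the barrier once the dispersion term is taken away? The single point on the saddle point and the minima yields a 30.1 kcal/mol barrier at B3LYP/def2-SVP//B3LYP-D3(BJ)/def2-SVP in the gas phase, in electronic energy, above the separated molecules. At B3LYP-D3(BJ)/def2-SVP, in electronic energy, the D3(BJ) dispersion term lowers the barrier, counted from the separated molecules, by 11.8 kcal/mol. For the two sides, this single point yields a reaction energy of -28.5 kcal/mol at B3LYP/def2-SVP//B3LYP-D3(BJ)/def2-SVP in the gas phase, in electronic energy, between the separate, relaxed molecules of the two sides.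

What happens with another functional and another basis set at once? The next single point comes out at a 21.4 kcal/mol barrier at PBE0-D3(BJ)/def2-TZVP//B3LYP-D3(BJ)/def2-SVP in the gas phase, in electronic energy, above the separated molecules. Its counterpart for the two sides is a reaction energy of -42.0 kcal/mol at PBE0-D3(BJ)/def2-TZVP//B3LYP-D3(BJ)/def2-SVP in the gas phase, in electronic energy, between the separate, relaxed molecules of the two sides. From B3LYP-D3(BJ)/def2-SVP to PBE0-D3(BJ)/def2-TZVP//B3LYP-D3(BJ)/def2-SVP the barrier, counted from the separated molecules, rises by 3.1 kcal/mol; both barriers are in electronic energy in the gas phase.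

Two levels remain, M06-2X/6-31G(d) and ωB97X-D/def2-SVP. What does each of them say about the same structures? The former yields a 23.0 kcal/mol barrier at M06-2X/6-31G(d)//B3LYP-D3(BJ)/def2-SVP in the gas phase, in electronic energy, above the separated molecules, and for the two sides a reaction energy of -43.1 kcal/mol at M06-2X/6-31G(d)//B3LYP-D3(BJ)/def2-SVP in the gas phase, in electronic energy, between the separate, relaxed molecules of the two sides. From B3LYP-D3(BJ)/def2-SVP to M06-2X/6-31G(d)//B3LYP-D3(BJ)/def2-SVP the barrier, counted from the separated molecules, rises by 4.7 kcal/mol; both barriers are in electronic energy in the gas phase.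

The remaining level yields a 23.0 kcal/mol barrier at ωB97X-D/def2-SVP//B3LYP-D3(BJ)/def2-SVP in the gas phase, in electronic energy, above the separated molecules, and for the two sides a reaction energy of -44.8 kcal/mol at ωB97X-D/def2-SVP//B3LYP-D3(BJ)/def2-SVP in the gas phase, in electronic energy, between the separate, relaxed molecules of the two sides. From B3LYP-D3(BJ)/def2-SVP to ωB97X-D/def2-SVP//B3LYP-D3(BJ)/def2-SVP the barrier, counted from the separated molecules, rises by 4.7 kcal/mol; both barriers are in electronic energy in the gas phase.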